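The step as drawn is `C/[N:5]=[N+:8](\C)[N-:4]c1ccc(F)cc1.C[C:6]#[CH:9]>>C[N:5]1[N:8](C)[N:4](c2ccc(F)cc2)[C:6](C)=[CH:9]1`. In the first molecule a methyl group sits on N5 and a second methyl group on N8, which carries the formal positive charge. N4 carries the formal negative charge and a fluorophenyl ring, with the fluorine para to N4. N5 and N8 are joined by a double bond, N8 and N4 by a single bond. In the alkyne, C6 bears a methyl group, C9 bears one hydrogen, and the two carbons share a triple bond. The drawing pairs the ends: C9, the carbon with the hydrogen, bonds to N5, and C6, the carbon with the methyl group, bonds to N4, the nitrogen with the ring. Two bonds form, N5-C9 and N4-C6, and a five-membered ring closes in the product, with N5, N8 and N4 in a row and no formal charge left on any of them. N5-N8 drops to a single bond, and C9-C6 stands as a double bond in the product. As drawn, from left to right, this step is a 1,3-dipolar cycloaddition of an azimine to an alkyne.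

The saddle point and the minima on both sides were optimised at B3LYP-D3(BJ)/def2-SVP. At the saddle point the reacting atoms form a ring of five atoms. Every further level is a single point on those geometries. How high is the barrier to this saddle point, and how far does its value differ from one level to the next? Barriers are counted from the separated molecules; unless something else is named they are given in electronic energy, in the gas phase, at B3LYP-D3(BJ)/def2-SVP. Two levels bring in a second basis set, and each has its own shift: going from B3LYP-D3(BJ)/def2-SVP to B3LYP/6-31G(d)//B3LYP-D3(BJ)/def2-SVP, in electronic energy in the gas phase, raises the barrier, counted from the separated molecules, by 7.4 kcal/mol (this shift includes the effect of dropping the dispersion correction); going from B3LYP-D3(BJ)/def2-SVP to B3LYP-D3(BJ)/6-31G(d)//B3LYP-D3(BJ)/def2-SVP, in electronic energy in the gas phase, moves the barrier, counted from the separated molecules, by 0.9 kcal/mol, which counts as about the same. Three levels share a third basis set, taken here one functional after another. Going from B3LYP-D3(BJ)/def2-SVP to B3LYP-D3(BJ)/def2-TZVP//B3LYP-D3(BJ)/def2-SVP, in electronic energy in the gas phase, raises the barrier, counted from the separated molecules, by 4.5 kcal/mol. Turning to another functional on that basis set, going from B3LYP-D3(BJ)/def2-SVP to M06-2X/def2-TZVP//B3LYP-D3(BJ)/def2-SVP, in electronic energy in the gas phase, raises the barrier, counted from the separated molecules, by 5.4 kcal/mol. The last of these shifts belongs to a further functional: going from B3LYP-D3(BJ)/def2-SVP to ωB97M-V/def2-TZVP//B3LYP-D3(BJ)/def2-SVP, in electronic energy in the gas phase, raises the barrier, counted from the separated molecules, by 4.6 kcal/mol. What remains is the height of the barrier itself, level by level. On the geometries optimised at B3LYP-D3(BJ)/def2-SVP, the saddle point's and those of the minima on both sides, the barrier in electronic energy above the separated molecules in the gas phase comes to 11.0 kcal/mol at B3LYP-D3(BJ)/def2-SVP, 18.4 kcal/mol at B3LYP/6-31G(d), 10.1 kcal/mol at B3LYP-D3(BJ)/6-31G(d), 15.5 kcal/mol at B3LYP-D3(BJ)/def2-TZVP, 16.4 kcal/mol at M06-2X/def2-TZVP and 15.6 kcal/mol at ωB97M-V/def2-TZVP.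

The other end of the step is the product, with its ring and its one carbon-carbon double bond. How much energy lies between the two sides of the step? The calculation gives a -64.0 kcal/mol reaction energy in electronic energy between the separate, relaxed molecules of the two sides at B3LYP-D3(BJ)/def2-SVP in the gas phase. The two levels on the second basis set give a -55.3 kcal/mol reaction energy in electronic energy between the separate, relaxed molecules of the two sides at B3LYP/6-31G(d)//B3LYP-D3(BJ)/def2-SVP in the gas phase and a -63.1 kcal/mol reaction energy in electronic energy between the separate, relaxed molecules of the two sides at B3LYP-D3(BJ)/6-31G(d)//B3LYP-D3(BJ)/def2-SVP in the gas phase. On the third basis set the three levels give a -54.6 kcal/mol reaction energy in electronic energy between the separate, relaxed molecules of the two sides at B3LYP-D3(BJ)/def2-TZVP//B3LYP-D3(BJ)/def2-SVP in the gas phase, a -60.9 kcal/mol reaction energy in electronic energy between the separate, relaxed molecules of the two sides at M06-2X/def2-TZVP//B3LYP-D3(BJ)/def2-SVP in the gas phase and a -64.0 kcal/mol reaction energy in electronic energy between the separate, relaxed molecules of the two sides at ωB97M-V/def2-TZVP//B3LYP-D3(BJ)/def2-SVP in the gas phase.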